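How high is the barrier when this rhodium complex takes the hydrogen off a pyrimidine ring? Here is the step: `[Rh+2:5]<-1<-2<-3<-4(<-[c]5(C)[c]1(C)[c-]4([c]2(C)[c]53C)C)([O:2]C(C(C)(C)C)=[O:4])<-[n:6]1c(-c2nc(Nc3cc(cc(c3)C)C)nc[cH:1]2)cccc1>>[Rh+2:5]<-1<-2<-3<-45(<-[n:6]6ccccc6-c6nc(Nc7cc(C)cc(C)c7)nc[c:1]56)(<-[O:2]=C(C(C)(C)C)[OH:4])<-[c]5([c]1([c]2([c]4([c-]53C)C)C)C)C`. What happens here is a carbon-hydrogen cleavage at rhodium in which a bound carboxylate takes the hydrogen. As drawn, Rh5-C1 and H1-O4 form, and C1-H1 breaks. Coordinates and energies are those of OrbMol v2 (a neural network potential). An arrow marks a ligand atom that lends electrons to the metal, and neighbouring carbons with arrows are held side-on as one unit. At the start Rh5 carries pentamethylcyclopentadienyl and pivalate, and N6 of a pyridine ring also sits on the metal. O2 is the pivalate oxygen on Rh5, and O4 is the carbonyl oxygen on the same carbon, free of the metal. Next to N6, the pyridine ring carries the pyrimidine ring, and C1 with its H1 is the carbon beside the junction of the two rings. The far side of the pyrimidine ring bears an amino group that leads to a phenyl ring with two methyl groups. The drawing omits it, but at the start C1 is in contact with Rh5. After the step, Rh5, N6, two ring carbons and C1 make up a five-membered ring, and pivalic acid stays on the metal through O2 while O4 carries the former H1. The system bears a single positive charge overall, and the counterion was left out.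

The forecaster had the drawing, the kind of step and a note on the starting form, and no number. It reasoned that the electron-rich ring of methylated carbons, N6 and the pivalate held through O2 left the free carbonyl oxygen O4 well placed to reach H1, and that the contact of C1 with Rh5 in the starting minimum meant little of the barrier went on rotating the two rings or opening a site at the metal. The overall positive charge made the metal electrophilic and the pivalate was a strong internal base, while the electron-poor pyrimidine made H1 fairly acidic, although it gave less to the metal early on, and the remote amino substituent seemed to matter little; the forecaster therefore settled on a modest barrier, lower than a path counted from a loosely bound state. For the end form, it weighed an unstrained five-membered metallacycle and a strong rhodium-carbon bond to an electron-poor aryl carbon against trading a strong metal-oxygen bond to the anionic carboxylate for a weak hold on neutral acid through its carbonyl oxygen, though the charged gas-phase metal kept that acid reasonably well. It settled on near thermoneutrality, slightly downhill. For the saddle point it pictured a fairly central structure, with Rh5-C1 almost formed, C1-H1 stretched substantially and the hydrogen shared between C1 and O4.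

Now the calculation. OrbMol v2 imitates ωB97M-V/def2-TZVPD, and a small network taught at that level on similar steps corrected its electronic energies. Zero-point energy is missing from the electronic energies, and a hydrogen moves in this step. Counting starts at the starting form, in gas-phase electronic energy. It finds a saddle point 6.1 kcal/mol above the start. One initial conformer stands behind the barrier. The barrier counts from the form with a free carboxylate arm, not from the chelate. On the barrier the forecaster said 12.0 kcal/mol, which is 5.9 kcal/mol too high. Counted from the start, the final form is 5.7 kcal/mol lower, and the end form faces an activation barrier of 11.8 kcal/mol for the way back. The guess of -2.0 kcal/mol for end minus start was 3.7 kcal/mol too high.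

Turn now to the geometry. At the transition state Rh5-C1 reads 2.18 Å; it is 2.44 Å before the step and 2.05 Å after the step. For Rh5-C1 in the transition state the guess, 2.18 Å, equals what was computed. C1-H1 is 1.09 Å before the step and 1.32 Å at the transition state. The guess of 1.36 Å for C1-H1 at the saddle proved 0.04 Å too long. H1-O4 is 1.31 Å at the saddle point and 0.99 Å after the step. The angle C1-H1-O4 measures 174° at the saddle. Rh5-O2 moves from 2.05 Å through 2.09 Å in the transition structure to 2.17 Å. The angle O2-Rh5-C1 measures 98° at the saddle point, and at the transition state the angle N6-Rh5-C1 is 77°, after the step 78°.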